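When four alkynes differ only in the group on one methylene carbon, how high does each barrier stand, and which other quantity changes from member to member along with it?

Start with the fluoro member, drawn with its reacting atoms labelled: `CCC/[C:5](C)=[S+:8]/[O-:3].FC[C:6]#[CH:2]>>CCC[C@@:5]1(C)[S:8][O:3][C:6](CF)=[CH:2]1`. Look at the left side. The molecule `CCC/[C:5](C)=[S+:8]/[O-:3]` is common to all four members: C5 is doubly bonded to S8, and S8 carries O3, with a formal positive charge on S8 and a formal negative charge on O3. Now the right side. What has to happen to get there? C5-C2 forms and O3-C6 forms. The reacting atoms form a ring of five atoms at the transition state. C5-S8 drops to a single bond, and C2-C6 is drawn triple in the alkyne and double in the ring.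

What differs between the members? Look at C6. It carries a methylene, and the varied group sits on that methylene, outside the ring that closes. The terminal carbon C2 bears its hydrogen in all four. You can group the members by the atom that the methylene holds. In the fluoro member that atom is fluorine. In the trifluoromethoxy member, `C#CCOC(F)(F)F`, it is oxygen. In the oxazol-2-yl member, `C#CCc1ncco1`, and in the difluoromethyl member, `C#CCC(F)F`, it is carbon: a ring carbon in the one, a carbon with two fluorines in the other.

How high, then, is the climb? Mind the convention first: here the level is ωB97M-V/def2-TZVP//B3LYP-D3(BJ)/def2-SVP in the gas phase, energies are told in electronic energy and a barrier is measured from the separated molecules, save where something else is named. The calculation places all four, in rising order of the barrier in electronic energy above the separated molecules at ωB97M-V/def2-TZVP//B3LYP-D3(BJ)/def2-SVP in the gas phase: the trifluoromethoxy member, 20.7 kcal/mol, and the fluoro member, 21.1 kcal/mol, and the difluoromethyl member, 21.7 kcal/mol, about the same; the oxazol-2-yl member, 22.8 kcal/mol. Their spread is a range of 2.1 kcal/mol between the lowest and the highest value of the barrier in electronic energy above the separated molecules at ωB97M-V/def2-TZVP//B3LYP-D3(BJ)/def2-SVP in the gas phase in the series.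

Does the reaction energy change from member to member along with the barrier? Compare each ring product with its two starting molecules, in rising order of the reaction energy in electronic energy between the separate, relaxed molecules of the two sides at ωB97M-V/def2-TZVP//B3LYP-D3(BJ)/def2-SVP in the gas phase: the trifluoromethoxy member, -51.7 kcal/mol, and the oxazol-2-yl member, -51.0 kcal/mol, and the difluoromethyl member, -50.8 kcal/mol, and the fluoro member, -50.7 kcal/mol, about the same.

Now go to the saddle point itself. What distances separate the atoms of the two new bonds? The optimised structures have lengths of 2.14 Å for C5-C2 and 2.25 Å for O3-C6 at the transition state of the fluoro member, and lengths of 2.15 Å for C5-C2 and 2.21 Å for O3-C6 at the transition state of the trifluoromethoxy member. The other two members show lengths of 2.15 Å for C5-C2 and 2.23 Å for O3-C6 at the transition state of the oxazol-2-yl member, and lengths of 2.13 Å for C5-C2 and 2.28 Å for O3-C6 at the transition state of the difluoromethyl member.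

How far along the path does that saddle point stand? You need a scale for this: bond orders are Wiberg bond orders in the IAO basis, at B3LYP-D3(BJ)/def2-SVP. On that scale, the transition state is early in all four members. On average the two forming bonds stand at 30% of their change in bond order at the transition state of the fluoro member, and on average the two forming bonds stand at 31% of their change in bond order at the transition state of the trifluoromethoxy member. Likewise, on average the two forming bonds stand at 31% of their change in bond order at the transition state of the oxazol-2-yl member, and on average the two forming bonds stand at 31% of their change in bond order at the transition state of the difluoromethyl member.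

One more question: how evenly do the two new bonds change? You find a synchronicity of 0.77 at the transition state of the fluoro member and a synchronicity of 0.79 at the transition state of the trifluoromethoxy member. Beside them stand a synchronicity of 0.81 at the transition state of the oxazol-2-yl member and a synchronicity of 0.77 at the transition state of the difluoromethyl member.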